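`[CH2:7]=[N+:5]=[N-:9].c1coc([C:6]#[CH:2])n1>>c1coc([C:6]2=[CH:2][N:9]=[N:5][CH2:7]2)n1`

`[CH2:7]=[N+:5]=[N-:9].Fc1cc(F)cc([C:6]#[CH:2])c1>>Fc1cc(F)cc([C:6]2=[CH:2][N:9]=[N:5][CH2:7]2)c1`

As drawn, from left to right, either reaction is a 1,3-dipolar cycloaddition of a diazo compound to an alkyne.

Both reactions start from the same diazomethane, `[CH2:7]=[N+:5]=[N-:9]`, with its methylene carbon C7, its central nitrogen N5 and its end nitrogen N9. Each also uses a terminal alkyne, in which C2 carries the hydrogen and C6 carries the group. In both reactions two new bonds form, C7-C6 and N9-C2. C7-N5, double in the diazo compound, drops to a single bond. C6-C2, a triple bond in the alkyne, is a double bond in the product. The one change between the reactions is the group on C6, an atom of the new bond C7-C6, and that group is bound directly to it. In the oxazol-2-yl member the group is a five-membered ring of three carbons, one oxygen and one nitrogen, joined to C6 through the ring carbon between the oxygen and the nitrogen. In the 3,5-difluorophenyl member it is a benzene ring joined to C6 through one ring carbon, with a fluorine on each of the two meta positions. Each product is a five-membered ring running C6, C2, N9, N5, C7, with the two nitrogens double-bonded to each other, C7 as a methylene and the group still on C6.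

No lower barrier is named where the two lie within 1.0 kcal/mol; every barrier below is computed at B3LYP-D3(BJ)/def2-SVP in the gas phase; one set of geometries, from B3LYP-D3(BJ)/def2-SVP, serves both kinds of energy, and the harmonic frequencies come from there too; either member's barrier starts from the separated molecules; 298.15 K and 1 atm, ideal gas, are the conditions of the free energies; the free energy, unlike the electronic energy, counts that two separate molecules give up free motion to reach one saddle point.

In electronic energy one finds a barrier of 8.0 kcal/mol for the oxazol-2-yl member and of 14.0 kcal/mol for the 3,5-difluorophenyl member; the gap is 6.0 kcal/mol, and the lower barrier is the oxazol-2-yl member's.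

The oxazol-2-yl member's barrier stands at 20.7 kcal/mol and the 3,5-difluorophenyl member's at 25.6 kcal/mol in free energy; between the two lies a gap of 4.9 kcal/mol, the oxazol-2-yl member being the lower.

Going from electronic energy to free energy, the barrier of the oxazol-2-yl member moves by +12.7 kcal/mol, that of the 3,5-difluorophenyl member by +11.6 kcal/mol; the gap, the 3,5-difluorophenyl member's barrier less the oxazol-2-yl member's, goes from +6.0 kcal/mol to +4.9 kcal/mol: a move of 1.1 kcal/mol.

With 407 pairs of 380 reactions of this class counted, a barrier's move has a median size of 12.9 kcal/mol, a gap's move one of 0.6 kcal/mol, and eight of ten gaps move by no more than 1.1 kcal/mol; where the gap is called in electronic energy, in 282 pairs, the order holds in free energy in 237, turns in 1 and is too close to call in 44; this pair is one of those counted.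

For a further pair of this class, take the gap in electronic energy as the estimate of the gap in free energy, usually to within 1.1 kcal/mol; the barriers themselves move at least twice as far: 12.9 kcal/mol in the median against 0.6 kcal/mol; these numbers leave aside how near the harmonic treatment comes to the truth.

This pair's gap moves by 1.1 kcal/mol, within the allowance of 1.1 kcal/mol; the pair's order holds: the oxazol-2-yl member has the lower barrier in electronic energy and in free energy.

How often such an estimate holds was counted on some computed cases of the class; for further cases it may hold less often.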